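The bonds to be made and broken, named by their atom labels, are read from the drawn reaction `N[c:7]1o[n:2][cH:4][cH:3]1>>N[C:7]12O[N:2]1[CH:4]=[CH:3]2`. A class here gathers steps in which the same bonds change; in this step a carbon-nitrogen bond forms, an aromatic carbon-carbon bond becomes a double bond, an aromatic carbon-carbon bond becomes a single bond, an aromatic carbon-nitrogen bond becomes a single bond, an aromatic carbon-oxygen bond becomes a single bond and an aromatic nitrogen-oxygen bond becomes a single bond; its fellow members are steps that start from one molecule, from two public data sets, recomputed here. The sorting looks at the changing bonds and at which of them share an atom, at nothing beyond in the molecule; the members hold up to 10 non-hydrogen atoms. The reactant `N[c:7]1[cH:3][cH:4][n:2]o1` is an aminoisoxazole, an aromatic ring of five atoms in which the ring oxygen stands between C7 and N2. C7 carries the amino group and is bonded to C3; C3 and C4 each carry one hydrogen, and C4 is joined to N2. N2 has its two ring neighbours and no substituent. The step is an isomerisation of one molecule, with no atom entering or leaving. C7-N2 forms across the ring, between the two atoms on either side of the oxygen. C7-C3 drops to a single bond, and C4-N2 drops to a single bond. C4-C3 rises to a double bond. The product `N[C:7]12[CH:3]=[CH:4][N:2]1O2` is bicyclic, with five ring atoms and no aromatic ring: the new bond is the shared edge of a three-membered ring holding the oxygen and a four-membered ring holding C3 and C4. C7 now bears four non-hydrogen neighbours, the amino nitrogen among them, and N2 bears three. Electronic energies in the gas phase, barriers from the minimum at the reactant end of the path; both levels on geometries from B3LYP-D3(BJ)/def2-SVP. From B3LYP/def2-SVP to B3LYP-D3(BJ)/def2-SVP this step's barrier goes from 82.4 kcal/mol to 82.6 kcal/mol: by +0.2 kcal/mol. The class's own record, 33 steps computed alike: a median move of +0.4 kcal/mol, eight of ten from 0.0 kcal/mol to +0.7 kcal/mol: this step lies inside that span. The class's median move is small, +0.4 kcal/mol, so it is the allowance that counts; take the barrier at B3LYP/def2-SVP of a next step computed alike and add the median of its class; the barrier at B3LYP-D3(BJ)/def2-SVP should lie within 0.4 kcal/mol of that: eight of ten or more of the counted steps lay inside. If nothing is added, this step's barrier at B3LYP/def2-SVP is 0.2 kcal/mol off the one at B3LYP-D3(BJ)/def2-SVP; with the median added the sum reads 82.8 kcal/mol and misses by 0.2 kcal/mol: within the allowance. This step is itself among the 33 steps counted.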